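Look at the two furans as drawn. `CC[c:7]1[cH:8][cH:1][cH:9]o1` carries an ethyl group on C7, the ring carbon next to oxygen, and `Br[c:7]1[cH:8][cH:1][cH:9]o1` carries a bromine atom at that same spot. C9, on the other side of the oxygen, has only hydrogen on it. The partner in both reactions is `N#C/[CH:6]=[CH:2]/Cl`, with a cyano group on C6 and a chlorine atom on C2. Two bonds form: C7-C6 and C9-C2. C8-C1 becomes the double bond of the product, while C6-C2, C7-C8 and C1-C9 drop to single bonds. The one group that changes sits directly on an atom that gains a bond, and nothing else differs between the ethyl member and the bromo member.

The forecaster pictured the furan as the electron-rich partner and the alkene as the electron-poor one. An ethyl group should be a net donor, and it should raise the furan's filled frontier orbital. The forecaster reasoned that the ethyl group would also steady the positive character building at C7 while C7-C6 trailed C9-C2. Bromine should withdraw more than it gives back, and that should lower the same orbital and make the ring a poorer partner. The forecaster argued that bromine would also pull density from C7, the position that would have to turn more positive. It judged that a halogen on a diene would change donor strength less than a strong donor group would, and it guessed a gap to match. The forecaster expected the ethyl member to have the lower barrier.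

Unless something else is named, an energy here is an electronic energy at ωB97M-V/def2-TZVP on geometries from B3LYP-D3(BJ)/def2-SVP in the gas phase, and a barrier is counted from the separated molecules. On the two barriers, the blind forecast that the ethyl member would have the lower barrier holds: the barrier in electronic energy above the separated molecules at ωB97M-V/def2-TZVP//B3LYP-D3(BJ)/def2-SVP in the gas phase for the bromo member, 20.1 kcal/mol, is higher than that for the ethyl member, 18.0 kcal/mol. The blind forecast of 2.0 kcal/mol for the gap by which the ethyl member would lie below the other, both barriers taken in electronic energy above the separated molecules at ωB97M-V/def2-TZVP//B3LYP-D3(BJ)/def2-SVP in the gas phase, came out 0.1 kcal/mol too small, which counts as a hit. With bromine in place of ethyl on C7, the barrier in electronic energy above the separated molecules at ωB97M-V/def2-TZVP//B3LYP-D3(BJ)/def2-SVP in the gas phase of the bromo member lies 2.1 kcal/mol above that of the ethyl member.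

Now to the transition states. The group stands on C7, and the bond that forms there is C7-C6, with C9-C2 at the other end of the furan to compare it with. By bond order is meant the Wiberg bond order in the IAO basis, by charge the IAO charge, at B3LYP-D3(BJ)/def2-SVP. At the transition state of the ethyl member, C7-C6 is less advanced than C9-C2. How evenly do the two new bonds form in each member? The synchronicity at the transition state of the bromo member, 0.81, is larger than that at the transition state of the ethyl member, 0.75. As for where each transition state stands on the path, the transition state is central in both members. Of what remains at the transition state, the two members are about the same in the mean share of their change in bond order that the two forming bonds have made, the charge on C9 and the charge on C2, all at the transition state.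

Then come the two atoms of C7-C6. On the carbon bearing the group, the charge on C7 at the transition state of the ethyl member, 0.23 e, is more positive than that at the transition state of the bromo member, 0.12 e. Its partner C6 carries a charge of -0.25 e on C6 at the transition state of the ethyl member in the calculation, beside a charge of -0.23 e on C6 at the transition state of the bromo member.

At the end of the step, the reaction energy in electronic energy between the separate, relaxed molecules of the two sides at ωB97M-V/def2-TZVP//B3LYP-D3(BJ)/def2-SVP in the gas phase for the ethyl member, -16.5 kcal/mol, and that for the bromo member, -16.3 kcal/mol, are about the same. Finally, the barrier in electronic energy above the separated molecules at B3LYP-D3(BJ)/def2-SVP in the gas phase for the bromo member, 16.9 kcal/mol, is higher than that for the ethyl member, 15.1 kcal/mol.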